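`C[C@@H:9]1[C:5](=O)[CH:1]=[C:8]1c1c(F)c(F)c(F)c(F)c1F`

One group is swapped and nothing else: C8 carries pentafluorophenyl in one member and 3-pyridyl in the other. Side by side, the two reactants are `C[C@@H]1C(=O)C=C1c1c(F)c(F)c(F)c(F)c1F` and `C[C@@H]1C(=O)C=C1c1cccnc1`. Each has a four-membered ring made up of a ketone carbon, the two carbons of an alkene and a carbon bearing a methyl group.

The labelled step for the pentafluorophenyl member is `C[C@@H:9]1[C:5](=O)[CH:1]=[C:8]1c1c(F)c(F)c(F)c(F)c1F>>C/[CH:9]=[C:8](/c1c(F)c(F)c(F)c(F)c1F)[CH:1]=[C:5]=O`, and for the 3-pyridyl member it is `C[C@@H:9]1[C:5](=O)[CH:1]=[C:8]1c1cccnc1>>C/[CH:9]=[C:8](/c1cccnc1)[CH:1]=[C:5]=O`. Reading the drawing atom by atom, the ring opens at C5-C9: that bond breaks. C5-C1 rises to a double bond. C8-C9 rises to a double bond as well, and C1-C8 drops to a single bond. The product is an open chain in which C5 is double-bonded to both C1 and its oxygen.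

Now, where the swap sits. The varied group is on C8. C8 is no end of the breaking bond, but it is bonded directly to C9, which is. Both ring bonds at C8 are redrawn in the step.

Open questions for later me: how high is the barrier with each group on C8? Does the swap reach the length of C5-C9 at the saddle point? Does it reach the end of the step?

Energies now. Barriers are counted from the reactant at its lowest located minimum; unless something else is named they are given in electronic energy, in the gas phase, at ωB97M-V/def2-TZVP//B3LYP-D3(BJ)/def2-SVP. The calculation finds that going from the pentafluorophenyl member to the 3-pyridyl member lowers the barrier in electronic energy above the reactant at its lowest located minimum at ωB97M-V/def2-TZVP//B3LYP-D3(BJ)/def2-SVP in the gas phase by 2.4 kcal/mol, from 33.7 kcal/mol to 31.3 kcal/mol.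

Next, the two transition states. Bond orders are Wiberg bond orders in the IAO basis, at B3LYP-D3(BJ)/def2-SVP. Take C5-C9, the bond one atom away from the varied group: how long is it in each member, and what share of its change in bond order has it made? In the optimised structures, the two members are about the same in the C5-C9 distance and the share of its change in bond order that C5-C9 has made, all at the transition state.

Then the end of the step, the open chains `C/[CH:9]=[C:8](\[CH:1]=[C:5]=O)c1c(F)c(F)c(F)c(F)c1F` and `C/[CH:9]=[C:8](\[CH:1]=[C:5]=O)c1cccnc1`, each with its group still on C8. For these endpoints in the calculation, the reaction energy in electronic energy between the reactant and the product, each at its lowest located minimum at ωB97M-V/def2-TZVP//B3LYP-D3(BJ)/def2-SVP in the gas phase for the pentafluorophenyl member, 1.3 kcal/mol, and that for the 3-pyridyl member, 1.1 kcal/mol, are about the same.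

Last look: the two barriers from the method that produced the geometries. There, the barrier in electronic energy above the reactant at its lowest located minimum at B3LYP-D3(BJ)/def2-SVP in the gas phase for the pentafluorophenyl member, 30.7 kcal/mol, is higher than that for the 3-pyridyl member, 28.4 kcal/mol.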